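`C[C:7]1=[CH:1][CH:5]=[CH:8]C1.CC(=O)OC[CH:9]=[O:6]>>CC(=O)OC[C@H:9]1[C@:7]2(C)C[C@@H:8]([CH:5]=[CH:1]2)[O:6]1`

`C[C:7]1=[CH:1][CH:5]=[CH:8]C1.FC(F)[CH:9]=[O:6]>>C[C@:7]12C[C@H:8]([CH:5]=[CH:1]1)[O:6][C@@H:9]2C(F)F`

The two reactions shown share their class: either one, taken from left to right as drawn, is a hetero-Diels-Alder reaction of a diene with a heterodienophile.

Same in both reactions: the diene `C[C:7]1=[CH:1][CH:5]=[CH:8]C1`, with C7 carrying the methyl group, double bonds C7-C1 and C5-C8, and a ring methylene joining C7 to C8. Each left-hand side pairs this diene with an aldehyde, whose carbonyl is C9-O6. Each right-hand side is one bridged bicyclic molecule: a six-membered ring runs through C7, C1, C5, C8, O6 and C9, and the methylene bridges C7 and C8. Two bonds form, the same two in both members: C7-C9 forms and C8-O6 forms. C7-C1 drops to a single bond, C5-C8 drops to a single bond and C9-O6 drops to a single bond, so these double bonds are gone. C1-C5 rises to a double bond.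

The one changed group sits on C9. In the acetoxymethyl member it is the acetoxymethyl group, attached through its methylene carbon, which bears the ester oxygen. In the difluoromethyl member it is the difluoromethyl group, attached through the carbon bearing both fluorines. On the left-hand side, C9 is the aldehyde carbon. On the right-hand side, the group stands on that same atom, now a ring carbon bonded to C7 and O6.

Right-hand side less left-hand side, taken between the separate, relaxed molecules of the two sides: that is either member's reaction energy; structures are not part of the comparison: reactants and products are those optimised at B3LYP-D3(BJ)/def2-SVP for both levels; the four reaction energies are electronic energies, computed for the gas phase; two reaction energies within 1.0 kcal/mol of each other are too close to call; otherwise the more negative one is named as the lower.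

The reaction energies at B3LYP-D3(BJ)/def2-SVP are -11.1 kcal/mol (the acetoxymethyl member) and -16.9 kcal/mol (the difluoromethyl member); the two differ by 5.8 kcal/mol, with the difluoromethyl member the lower.

Taken at ωB97M-V/def2-TZVP, the reaction energy is -13.2 kcal/mol in the acetoxymethyl member's case and -18.6 kcal/mol in the difluoromethyl member's; the two differ by 5.4 kcal/mol, with the difluoromethyl member the lower.

The difference, the difluoromethyl member's reaction energy less the acetoxymethyl member's, is what a formal exchange would cost or give: the difluoromethyl member's reaction forwards together with the acetoxymethyl member's backwards.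

Between B3LYP-D3(BJ)/def2-SVP and ωB97M-V/def2-TZVP the shifts in reaction energy are -2.1 kcal/mol for the acetoxymethyl member, -1.7 kcal/mol for the difluoromethyl member; that takes the difference from -5.8 kcal/mol to -5.4 kcal/mol: a change of 0.4 kcal/mol.

For 1,499 counted pairs from 1,358 reactions of the class, the median sizes are 1.3 kcal/mol for the shift of a reaction energy and 0.5 kcal/mol for the change of a difference; in eight pairs out of ten the change stays at 1.3 kcal/mol or less; for the 1,075 pairs that can be ranked at B3LYP-D3(BJ)/def2-SVP, the ranking at ωB97M-V/def2-TZVP is the same in 960, reversed in 2 and too close to call in 113; this pair is one of the pairs counted for the class.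

For a pair of the class that was not counted, the difference at B3LYP-D3(BJ)/def2-SVP serves as the estimate at ωB97M-V/def2-TZVP, to within 1.3 kcal/mol eight times out of ten; the lower member stays the lower in 960 of 1,075 pairs that can be ranked; one reaction energy alone shifts by 1.3 kcal/mol in the median, at least double the 0.5 kcal/mol of a difference; the accuracy of either level is not what these counts test.

The rule, applied to this pair, misses by 0.4 kcal/mol, within the 1.3 kcal/mol allowed; the difluoromethyl member stays the lower member, at B3LYP-D3(BJ)/def2-SVP and at ωB97M-V/def2-TZVP.

How often such an estimate holds was counted on some computed cases of the class; for further cases it may hold less often.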